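`CC(C)/[CH:9]=[S+:7]/[O-:5].FC(F)(F)C(F)(F)[CH:6]=[CH2:4]>>CC(C)[C@H:9]1[S:7][O:5][C@@H:6](C(F)(F)C(F)(F)F)[CH2:4]1`

`CC(C)/[CH:9]=[S+:7]/[O-:5].O=C[CH:6]=[CH2:4]>>CC(C)[C@@H:9]1[S:7][O:5][C@H:6](C=O)[CH2:4]1`

One class holds both reactions shown: taken from left to right as drawn, either one is a 1,3-dipolar cycloaddition of a sulfine (a thiocarbonyl oxide) to an alkene.

The two drawings differ in one group: the group on C6 is a pentafluoroethyl group in the pentafluoroethyl member and a formyl group in the formyl member. On the left-hand side of each reaction stand two separate molecules. One is the same sulfine in both members, with C9 double-bonded to S7 and O5 attached to S7; C9 carries an isopropyl group, S7 a formal plus charge and O5 a formal minus charge. The other is a terminal alkene, with C4 as its methylene end and C6 as the carbon holding the group. On the right-hand side of each reaction stands one molecule, a five-membered ring running from C9 through S7, O5, C6 and C4 and back to C9. In both members two bonds form, C9-C4 and O5-C6. C9-S7 drops to a single bond, and so does C4-C6. The formal charges on S7 and O5 are gone. On the left-hand side the changed group sits directly on C6, an alkene carbon and one of the atoms whose bonds change. On the right-hand side it sits on that same atom, now a ring carbon joined to O5 and C4.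

What is compared throughout is the electronic reaction energy in the gas phase; two reaction energies within 1.0 kcal/mol of each other are too close to call; otherwise the more negative one is named as the lower; at neither level is a structure relaxed again: reactants and products stand as optimised at B3LYP-D3(BJ)/def2-SVP; for both members the reaction energy is taken between the separate, relaxed molecules of the two sides, right-hand side less left-hand side.

At B3LYP-D3(BJ)/def2-SVP the reaction energy of the pentafluoroethyl member is -45.6 kcal/mol and that of the formyl member -42.8 kcal/mol; the difference comes to 2.8 kcal/mol, and the lower value belongs to the pentafluoroethyl member.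

The reaction energies at ωB97M-V/def2-TZVP are -35.9 kcal/mol (the pentafluoroethyl member) and -34.0 kcal/mol (the formyl member): a difference of 1.9 kcal/mol, and the pentafluoroethyl member lies lower.

The difference, the formyl member's reaction energy less the pentafluoroethyl member's, is what a formal exchange would cost or give: the formyl member's reaction forwards together with the pentafluoroethyl member's backwards.

As the level changes, the pentafluoroethyl member's reaction energy shifts by +9.7 kcal/mol, the formyl member's by +8.8 kcal/mol; the difference between the two changes by 0.9 kcal/mol, from +2.8 kcal/mol to +1.9 kcal/mol.

Within the class (480 counted pairs from 376 reactions), one reaction energy shifts by 8.2 kcal/mol and a pair's difference by 0.8 kcal/mol (median sizes); in eight pairs out of ten the difference changes by 1.7 kcal/mol at most; a lower member can be named at B3LYP-D3(BJ)/def2-SVP in 374 pairs: at ωB97M-V/def2-TZVP the same member is lower in 318, the other in 3, and the call is too close in 53; this pair was itself counted.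

If a further pair from the class is to be judged, carry the difference at B3LYP-D3(BJ)/def2-SVP over unchanged; eight times out of ten the difference at ωB97M-V/def2-TZVP lies within 1.7 kcal/mol of that; the ranking is kept in 318 of 374 ranked pairs; single reaction energies are shifted at least twice as much, 8.2 kcal/mol against 0.8 kcal/mol in the median; agreement between the two settings is counted; the accuracy of either level is a separate matter.

In this pair the difference changes by 0.9 kcal/mol, within the rule's 1.7 kcal/mol; the ranking is the same both times: the pentafluoroethyl member lies lower at B3LYP-D3(BJ)/def2-SVP and at ωB97M-V/def2-TZVP.

How often such an estimate holds was counted on some computed cases of the class; for further cases it may hold less often.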